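Let us begin with what the forecaster could see, and what it could not. It saw the two drawn structures, `Cc1[o:3][cH:2][cH:7]c1N` and `CC1=C(N)C[C-]=[O+]1`, the list of bonds that change, and the method and the medium. It saw no energy, no length and no frequency. You are in the same position for the next few minutes.

What do the drawings tell you? The reactant is a five-membered ring with one oxygen, O3. C2 is bonded to O3 and carries H2. C7 is the ring neighbour of C2 and carries a hydrogen of its own. The carbon beyond C7 bears the amino group, and the carbon after that, bonded to O3, bears the methyl group. In the step C2-H2 breaks and C7-H2 forms. C7 ends with two hydrogens, and C2 ends with none, drawn with a negative formal charge beside a positive O3. The reacting atoms C2, C7 and H2 make a ring of three atoms at the saddle point.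

How did the forecaster get from there to a barrier? The forecaster reasoned that the product would be a high-energy isomer with a divalent carbon at C2. It expected the cyclic conjugation of the ring to be given up in the step. It thought that the hydrogen would have to pass through a tight bridge between two adjacent carbons while the pi system was being broken, so it expected a very high barrier. The forecaster judged that the amino and methyl groups would trim that barrier somewhat and should leave its character alone.

And the geometry? The forecaster argued that a strongly uphill step should have a late transition state. It therefore expected H2 to stand closer to C7 than to C2, with both distances stretched beyond an ordinary bond from carbon to hydrogen.

Now to the calculation, geometry before energy. The saddle point is marked by a single imaginary frequency of 1121i cm-1, and it shows lengths of 1.28 Å for C7-H2 and 1.36 Å for C2-H2 at the transition state. For reference, the calculation gives C2-H2 measuring 1.09 Å at the reactant end of the path, and at the other side C7-H2 measuring 1.11 Å at the product end of the path.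

How far have the bonds changed at that point? A convention comes with the answer: bond orders are Wiberg bond orders in the IAO basis and charges are IAO charges, at B3LYP-D3(BJ)/def2-SVP. The calculation finds that on average the two forming and breaking bonds stand at 56% of their change in bond order at the transition state, with a synchronicity of 0.96 at the transition state. As for the course of the path, along the path the bonds change in one stage.

What about the height? Here too a convention: what follows is electronic energy at M06-2X/def2-TZVP on geometries from B3LYP-D3(BJ)/def2-SVP in the gas phase wherever nothing else is named, with each barrier counted from the minimum at the reactant end of the path. The calculation gives a 67.6 kcal/mol barrier in electronic energy above the minimum at the reactant end of the path at M06-2X/def2-TZVP//B3LYP-D3(BJ)/def2-SVP in the gas phase. It also gives a reaction energy of 54.8 kcal/mol in electronic energy between the minima at the two ends of the path at M06-2X/def2-TZVP//B3LYP-D3(BJ)/def2-SVP in the gas phase.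

You can now take the guesses one at a time. On the height of the climb, the blind forecast of 68.0 kcal/mol for the barrier in electronic energy above the minimum at the reactant end of the path at M06-2X/def2-TZVP//B3LYP-D3(BJ)/def2-SVP in the gas phase came out 0.4 kcal/mol too high, which counts as a hit. On the forming bond, the blind forecast of 1.28 Å for C7-H2 at the transition state came out exactly right, which counts as a hit. On the breaking bond, the forecast of 1.38 Å for C2-H2 came out 0.02 Å too long, which counts as a hit. On the place of the saddle point along the path, the blind forecast that the transition state would be late does not hold: the saddle point is central.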